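Which bonds have to be made and broken in `O=[C:8]=[CH2:4].CS[C:5]#[C:7]C>>CS[C:5]1=[C:7](C)[C:8](=O)[CH2:4]1`, and how high is the barrier of this step? As drawn, from left to right, this step is a [2+2] cycloaddition of a ketene with an alkyne to a cyclobutenone. Two bonds have to be made, C4-C5 and C8-C7, and none has to be broken outright. Two bonds keep their atoms and change their order as drawn: C4-C8 drops to a single bond, and C7-C5 drops from a triple to a double bond. One reactant, `[CH2:4]=[C:8]=O`, is a ketene: a chain of three heavy atoms, oxygen, C8 and C4, joined by two double bonds. C8 stands in the middle of that chain, and C4 is its methylene end, with two hydrogens. The other reactant, `C[C:7]#[C:5]SC`, is an alkyne with a different group at each end of its triple bond. C5 bears a sulfur atom, and that sulfur carries a methyl group; C7 bears a methyl group directly. Neither alkyne carbon bears a hydrogen. The drawing gives the pairing of the atoms: the methylene end C4 joins C5, the carbon bearing sulfur, and the central ketene carbon C8 joins C7, the carbon bearing the methyl group. The carbon-oxygen double bond stays on C8, the sulfur stays on C5, and both hydrogens stay on C4. What is new in `CS[C:5]1=[C:7](C)[C:8](=O)[CH2:4]1` is a four-membered ring of carbon atoms, in the order C4, C5, C7, C8: C4 is a ring methylene, C5 bears the sulfur group and C7 the methyl group on the ring double bond, and C8 is a ring carbonyl carbon. Barriers from the separated molecules, in electronic energy, in the gas phase, on geometries optimised at B3LYP-D3(BJ)/def2-SVP. At B3LYP-D3(BJ)/def2-SVP this step's barrier is 14.7 kcal/mol, at ωB97M-V/def2-TZVP 23.3 kcal/mol: a move by +8.6 kcal/mol. Over 70 steps of the class, computed alike, that change has a median of +6.7 kcal/mol; its middle eight tenths run from +5.8 kcal/mol to +8.1 kcal/mol: this step lies over the upper end of that span. What to allow for on a next step of this class computed alike: 1.4 kcal/mol around the barrier at B3LYP-D3(BJ)/def2-SVP with the class's median added, as in eight of ten or more of these steps. For this step the sum did not come within the allowance: 21.4 kcal/mol, 1.9 kcal/mol from its barrier at ωB97M-V/def2-TZVP; without the median added the miss is 8.6 kcal/mol; this step is one of the 70 steps counted.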